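`C/[CH:9]=[CH:7]/COC/[CH:5]=[C:1](\F)[CH:6]=[CH2:2]`

The bonds to make are C2-C9 and C5-C7, and the drawing shows where they have to go: `C/[CH:9]=[CH:7]/COC/[CH:5]=[C:1](\F)[CH:6]=[CH2:2]>>C[C@@H:9]1[CH2:2][CH:6]=[C:1](F)[C@@H:5]2COC[C@H:7]21`. Nothing is cut outright. C1-C5 drops to a single bond, C2-C6 drops to a single bond and C9-C7 drops to a single bond, and C6-C1 rises to a double bond. Looking at the substrate as a synthetic chemist, I see one chain: a four-carbon diene running from C5 through C1 and C6 to C2, with fluorine on C1, and a second alkene, C7 and C9, with a methyl group on C9. A tether of two methylene groups around an oxygen joins C5 to C7. The product has a six-membered all-carbon ring fused to a five-membered ring holding the oxygen.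

The step drawn here, read from left to right, is an intramolecular Diels-Alder reaction. The ring fusion at this saddle point is trans.

What I want from a calculation is how high the barrier is. That sounds like one number, but which one? From where do we count it, how far does it move when the energy is recomputed on the same structures by other methods, and what does a continuum of solvent do to it?

What follows is electronic energy at ωB97M-V/def2-TZVP on geometries from B3LYP-D3(BJ)/def2-SVP in the gas phase, with each barrier counted from the reactant at its lowest located minimum, wherever nothing else is named. For this ring closure the climb to the saddle point is a barrier of 30.2 kcal/mol above the reactant at its lowest located minimum, in electronic energy at ωB97M-V/def2-TZVP//B3LYP-D3(BJ)/def2-SVP in the gas phase.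

The whole substrate is one molecule, so the other starting point on offer is the minimum at the reactant end of the path. Measured from there, the same saddle point carries a barrier of 26.4 kcal/mol above the minimum at the reactant end of the path, in electronic energy at ωB97M-V/def2-TZVP//B3LYP-D3(BJ)/def2-SVP in the gas phase.

Next, hold the structures still and change the method used for the energy. Keeping the structures of the saddle point and of the minima on both sides as B3LYP-D3(BJ)/def2-SVP gave them, the barrier in electronic energy above the reactant at its lowest located minimum in the gas phase is 25.9 kcal/mol at B3LYP-D3(BJ)/def2-SVP, 27.6 kcal/mol at B3LYP-D3(BJ)/def2-TZVP, 29.0 kcal/mol at M06-2X/6-311+G(d,p), 23.7 kcal/mol at PBE0-D3(BJ)/def2-SVP and 30.2 kcal/mol at ωB97M-V/def2-TZVP. Now take the comparisons one at a time. For the first, with B3LYP-D3(BJ)/def2-SVP as the reference, B3LYP-D3(BJ)/def2-TZVP//B3LYP-D3(BJ)/def2-SVP gives a barrier, counted from the reactant at its lowest located minimum, that is 1.7 kcal/mol higher, in electronic energy in the gas phase. For the second, with B3LYP-D3(BJ)/def2-SVP as the reference, M06-2X/6-311+G(d,p)//B3LYP-D3(BJ)/def2-SVP gives a barrier, counted from the reactant at its lowest located minimum, that is 3.1 kcal/mol higher, in electronic energy in the gas phase. And for the third, with B3LYP-D3(BJ)/def2-SVP as the reference, PBE0-D3(BJ)/def2-SVP//B3LYP-D3(BJ)/def2-SVP gives a barrier, counted from the reactant at its lowest located minimum, that is 2.2 kcal/mol lower, in electronic energy in the gas phase.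

The last question is the surrounding medium, with two solvents in two continuum models each. Starting with one solvent, at B3LYP-D3(BJ)/def2-SVP, in electronic energy, a conductor-like polarizable continuum model of acetonitrile in place of the gas phase moves the barrier, counted from the reactant at its lowest located minimum, by 0.2 kcal/mol: the two values count as about the same. In the second model of that solvent, at B3LYP-D3(BJ)/def2-SVP, in electronic energy, the SMD (solvation model based on density) continuum model of acetonitrile in place of the gas phase moves the barrier, counted from the reactant at its lowest located minimum, by 0.2 kcal/mol: the two values count as about the same. Turning to the other solvent, at B3LYP-D3(BJ)/def2-SVP, in electronic energy, a conductor-like polarizable continuum model of toluene in place of the gas phase moves the barrier, counted from the reactant at its lowest located minimum, by 0.1 kcal/mol: the two values count as about the same. Its second model completes the set: at B3LYP-D3(BJ)/def2-SVP, in electronic energy, the SMD (solvation model based on density) continuum model of toluene in place of the gas phase moves the barrier, counted from the reactant at its lowest located minimum, by 0.2 kcal/mol: the two values count as about the same.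

Where does the step end up, once both rings are closed? The step has a reaction energy of -40.0 kcal/mol between the minima at the two ends of the path, in electronic energy at ωB97M-V/def2-TZVP//B3LYP-D3(BJ)/def2-SVP in the gas phase. The same step has a reaction energy of -36.3 kcal/mol between the minima at the two ends of the path, in electronic energy at B3LYP-D3(BJ)/def2-SVP in the gas phase.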